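`c1ccc(CC[C:5]#[CH:1])cc1.C[BH:4]C`

In the structures as drawn, C1 is the terminal carbon of the alkyne and carries one hydrogen. C5 is the internal carbon and carries a chain of two methylene groups that ends in a phenyl ring. B4 carries two methyl groups and the hydrogen H4. The reaction reads `c1ccc(CC[C:5]#[CH:1])cc1.C[BH:4]C>>C[B:4](C)[C:5](CCc1ccccc1)=[CH2:1]`. The step drawn here, read from left to right, is a hydroboration of an alkyne by a free monomeric borane, boron and hydrogen adding to one side over four centres. Boron ends up on C5, the chain-bearing carbon, and H4 ends up on the terminal carbon C1. Thus the C5-B4 and C1-H4 bonds form and the B4-H4 bond breaks, while the triple bond C5-C1 drops to a double bond.

The forecaster reasoned that the electrophilic boron would engage the pi system with its empty orbital and that C5-B4 would therefore form before C1-H4. The forecaster concluded that a single transition state would carry the whole change and that no intermediate would rest along the way. The forecaster expected a strong release of energy to favour an early transition state. The forecaster argued that boron on the chain-bearing carbon would be the disfavoured orientation and would push the transition state toward the centre. The forecaster judged that the transition state would be central. The same orientation should raise the barrier above what the opposite orientation would need.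

Throughout the discussion of the path, the level is B3LYP-D3(BJ)/def2-SVP in the gas phase and the energies are given in electronic energy, unless something else is named; a barrier is counted from the complex of the two partners. Bond orders are Wiberg bond orders in the IAO basis. The bonds to watch are C5-B4, C1-H4 and B4-H4. At 25% of the stretch of the path in which the bonds change the electronic energy at B3LYP-D3(BJ)/def2-SVP in the gas phase is 4.1 kcal/mol above the complex of the two partners, with C5-B4 at 2.03 Å (bond order 0.33), C1-H4 at 2.15 Å (0.03), B4-H4 at 1.23 Å (0.89).

Where does the transition state lie on this stretch? The transition state comes at 44% of the stretch of the path in which the bonds change. How far have the three drawn bonds moved at that point? The blind forecast that the transition state would be central does not hold: the three forming and breaking bonds have made 28% of their change in bond order at the transition state, on average: by that measure (under 40% early, over 60% late) it is early; where it lies on the way, in per cent of the stretch, is another measure.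

How high is the transition state? The calculation finds a barrier in electronic energy above the complex of the two partners at ωB97M-V/def2-TZVP//B3LYP-D3(BJ)/def2-SVP in the gas phase that comes to 5.7 kcal/mol. The path's own energies carry a barrier in electronic energy above the complex of the two partners at B3LYP-D3(BJ)/def2-SVP in the gas phase that comes to 5.0 kcal/mol. The blind forecast of 9.0 kcal/mol for the barrier in electronic energy above the complex of the two partners at B3LYP-D3(BJ)/def2-SVP in the gas phase came out 4.0 kcal/mol too high.

Do C5-B4 and C1-H4 change together or one after the other? The blind forecast that C5-B4 would change before C1-H4 along the path holds: along the path C5-B4 changes before C1-H4. In figures, C5-B4 reaches half of its change at 45% of the stretch of the path in which the bonds change, and C1-H4 reaches half of its change at 60% of that stretch. As for the course of the path, the blind forecast that the path would run in one stage holds: the path runs in one stage.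

Attention turns to C1-H4 and B4-H4. At 75% of the stretch of the path in which the bonds change the electronic energy at B3LYP-D3(BJ)/def2-SVP in the gas phase is 12.8 kcal/mol below the complex of the two partners, with C5-B4 at 1.56 Å (bond order 0.88), C1-H4 at 1.15 Å (0.77), B4-H4 at 1.69 Å (0.16). The point at 75% of that stretch is not the path's end: its energy stands 32.2 kcal/mol above the minimum at the product end of the path. The step has a reaction energy of -45.0 kcal/mol in electronic energy between the minima at the two ends of the path at B3LYP-D3(BJ)/def2-SVP in the gas phase.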